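Take nothing on trust and start from what is drawn. The reaction as drawn is `CC(C)(c1ccc([N+](=O)[O-])cc1)[C:3]#[CH:4].Cl[B:2](Cl)[Cl:9]>>CC(C)(c1ccc([N+](=O)[O-])cc1)/[C:3](=[CH:4]/[Cl:9])[B:2](Cl)Cl`. C3, one end of the carbon-carbon triple bond, carries a quaternary carbon with two methyl groups and a benzene ring, and that ring has a nitro group para to this carbon. C4, the other end, carries a hydrogen. B2 carries three chlorine atoms, one of them Cl9. On the product side, C3 carries the boron with its two remaining chlorine atoms, and C4 carries Cl9 and its hydrogen. As drawn, from left to right, this step is a haloboration of an alkyne, boron and the halogen adding to one side over four centres. Reading the bonds off both sides: C3-B2 forms, C4-Cl9 forms and B2-Cl9 breaks, while C3-C4 is drawn triple on the left and double on the right.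

What has to be known before anyone accepts a barrier for this change? The structures it stands on, and the level that assigns the energy. The saddle point and the minima on both sides were optimised at B3LYP-D3(BJ)/def2-SVP, and every other level here is a single point on those structures. Three questions are open. How high is the barrier? Where do the products lie relative to the reactants? How much of each number belongs to the level?

What follows is electronic energy at B3LYP-D3(BJ)/def2-SVP in the gas phase, with each barrier counted from the separated molecules, wherever nothing else is named. The saddle point of this step presents a barrier of 14.8 kcal/mol in electronic energy above the separated molecules at B3LYP-D3(BJ)/def2-SVP in the gas phase. The two sides are separated by a reaction energy of -19.4 kcal/mol in electronic energy between the separate, relaxed molecules of the two sides at B3LYP-D3(BJ)/def2-SVP in the gas phase.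

Is that barrier a property of the step, or partly of the level? Change only the basis set and ask again. The step now shows a barrier of 19.9 kcal/mol in electronic energy above the separated molecules at B3LYP-D3(BJ)/def2-TZVP//B3LYP-D3(BJ)/def2-SVP in the gas phase. Beside it stands a reaction energy of -15.1 kcal/mol in electronic energy between the separate, relaxed molecules of the two sides at B3LYP-D3(BJ)/def2-TZVP//B3LYP-D3(BJ)/def2-SVP in the gas phase. Going from B3LYP-D3(BJ)/def2-SVP to B3LYP-D3(BJ)/def2-TZVP//B3LYP-D3(BJ)/def2-SVP, in electronic energy in the gas phase, raises the barrier, counted from the separated molecules, by 5.1 kcal/mol.

What is the number with a different basis set and with the dispersion correction left out? The calculation gives a barrier of 26.5 kcal/mol in electronic energy above the separated molecules at B3LYP/6-31G(d)//B3LYP-D3(BJ)/def2-SVP in the gas phase. Beside it stands a reaction energy of -9.4 kcal/mol in electronic energy between the separate, relaxed molecules of the two sides at B3LYP/6-31G(d)//B3LYP-D3(BJ)/def2-SVP in the gas phase. Going from B3LYP-D3(BJ)/def2-SVP to B3LYP/6-31G(d)//B3LYP-D3(BJ)/def2-SVP, in electronic energy in the gas phase, raises the barrier, counted from the separated molecules, by 11.7 kcal/mol.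

Now change the functional and keep the basis set of the optimisation. The step then has a barrier of 17.9 kcal/mol in electronic energy above the separated molecules at ωB97X-D/def2-SVP//B3LYP-D3(BJ)/def2-SVP in the gas phase. Its two sides show a reaction energy of -18.8 kcal/mol in electronic energy between the separate, relaxed molecules of the two sides at ωB97X-D/def2-SVP//B3LYP-D3(BJ)/def2-SVP in the gas phase. Going from B3LYP-D3(BJ)/def2-SVP to ωB97X-D/def2-SVP//B3LYP-D3(BJ)/def2-SVP, in electronic energy in the gas phase, raises the barrier, counted from the separated molecules, by 3.1 kcal/mol.

Keep this second functional and change the basis set. The saddle point then presents a barrier of 22.6 kcal/mol in electronic energy above the separated molecules at ωB97X-D/def2-TZVP//B3LYP-D3(BJ)/def2-SVP in the gas phase. With it comes a reaction energy of -15.1 kcal/mol in electronic energy between the separate, relaxed molecules of the two sides at ωB97X-D/def2-TZVP//B3LYP-D3(BJ)/def2-SVP in the gas phase. Going from B3LYP-D3(BJ)/def2-SVP to ωB97X-D/def2-TZVP//B3LYP-D3(BJ)/def2-SVP, in electronic energy in the gas phase, raises the barrier, counted from the separated molecules, by 7.8 kcal/mol.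

One further functional remains to be asked, on that same basis set. Its single point yields a barrier of 19.7 kcal/mol in electronic energy above the separated molecules at ωB97M-V/def2-TZVP//B3LYP-D3(BJ)/def2-SVP in the gas phase. The two sides stand at a reaction energy of -14.9 kcal/mol in electronic energy between the separate, relaxed molecules of the two sides at ωB97M-V/def2-TZVP//B3LYP-D3(BJ)/def2-SVP in the gas phase. Going from B3LYP-D3(BJ)/def2-SVP to ωB97M-V/def2-TZVP//B3LYP-D3(BJ)/def2-SVP, in electronic energy in the gas phase, raises the barrier, counted from the separated molecules, by 4.9 kcal/mol.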